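At the reactant end of the path, before any bond has started to change, the atoms are still bonded as on the left of this reaction: `[CH:4]#[N+:6][NH-:1].C1CC1[C:3]#[CH:7]>>C1CC1[c:3]1[cH:4][n:6][nH:1][cH:7]1`. As drawn, from left to right, this step is a 1,3-dipolar cycloaddition of a nitrile imine to an alkyne. The nitrile imine is `[CH:4]#[N+:6][NH-:1]`, a chain of three heavy atoms. C4 carries one hydrogen and is joined by a triple bond to N6, and N6 is joined by a single bond to N1, which carries one hydrogen. As drawn, N6 bears a formal positive charge, N1 bears a formal negative charge, and C4 carries no formal charge. The alkyne is `C1CC1[C:3]#[CH:7]`. Its triple bond runs between C3 and C7. C7 is the terminal carbon and carries one hydrogen, while C3 is the internal carbon and carries the cyclopropyl group. N6 carries no substituent, and every substituent on C4, C7 and N1 is a hydrogen. The cyclopropyl group is a three-membered carbon ring, attached through one of its ring carbons, and it is drawn alike on both sides of the reaction.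

Two bonds form in this step. The new bond C4-C3 joins the carbon of the nitrile imine to the substituted carbon of the alkyne, and the new bond N1-C7 joins the terminal nitrogen of the nitrile imine to the terminal carbon of the alkyne. No bond breaks as drawn. C4-N6, N6-N1 and C3-C7 all remain in the product, where each is a bond of the ring. The product is `C1CC1[c:3]1[cH:4][n:6][nH:1][cH:7]1`, a pyrazole, whose five-membered ring runs through C3, C4, N6, N1 and C7 in turn. It is drawn with no formal charges. N1, C4 and C7 each keep their hydrogen, and the cyclopropyl group now stands on the ring carbon C3, between C4 and C7. At the saddle point the reacting atoms C4, C3, C7, N1 and N6 form a ring of five atoms.

Energies are electronic, at B3LYP-D3(BJ)/def2-SVP in the gas phase, counted from the complex of the two partners; how far a bond has come means the share made of its change in Wiberg bond order between the path's two ends. 12.2 kcal/mol is the barrier, -103.5 kcal/mol the reaction energy. The saddle point in numbers: C4-C3 2.29 Å (bond order 0.24) and N1-C7 2.42 Å (bond order 0.21). At the saddle point the two forming bonds have come 17% of their way on the mean; its class, 149 steps computed alike, has a median of 15%, with eight of ten from 13% to 17%: this step lies at the upper edge of that span, within a point of its end. Cut in two at their median reaction energy, -107.9 kcal/mol, these steps part so: the more downhill half has its saddle points at a median of 14%, the other half at 16%: 2 points apart, the more downhill half the less far along, but step by step the tie is weak (a correlation of +0.44 between reaction energy and progress; under +0.50): in this class the two halves do not part clearly; this step is of the less downhill half. Over 87 classes computed alike the classes' saddle points lie at a median of 27% in the most downhill third of the classes, by their median reaction energies (-107.9 kcal/mol to -31.5 kcal/mol), of 39% in the middle third and of 51% in the third at the uphill end (-9.5 kcal/mol to +39.7 kcal/mol); this step's class, at -107.9 kcal/mol, stands in the first third; for related steps textbooks know this direction, the more downhill the earlier the saddle point, as the Hammond postulate. On a next step of this step's class allow for 2 points to either side of the class's median: eight of ten or more of its steps lie within that.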